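What sits on the reacting atoms? In the diene `F/[CH:6]=[CH:7]/[CH:5]=[CH2:1]`, C6 carries a fluorine and C1 is a plain methylene end. In the partner `O=C1CC[CH:4]=[C:2]1Br`, C2 carries a bromine and is bonded to the ketone carbon of a five-membered ring, while C4 carries a hydrogen and a ring methylene.

Which bonds must change to reach `O=C1CC[C@H:4]2[CH2:1][CH:5]=[CH:7][C@H:6](F)[C@@:2]12Br`? C1-C4 forms and C6-C2 forms. C5-C7 rises to a double bond. C1-C5 drops to a single bond, C7-C6 drops to a single bond, and C4-C2 drops to a single bond. The reacting atoms form a ring of six atoms at the saddle point, and the path treated is the exo one.

How high would one place the barrier from the structures alone? The forecaster reasoned that the bromine on C2 would hinder the approach of C6. It reasoned that the fluorine would deactivate the diene. The forecaster thought that the exo arrangement would forgo a stabilisation open to the endo one, so it expected a barrier above that of an unsubstituted case.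

What of the reaction energy? The forecaster expected a clear release of energy from trading two pi bonds for two sigma bonds. It reasoned that the quaternary bromine-bearing carbon and the ring fusion would take back part of that release.

For the energies a convention is needed: the level is ωB97M-V/def2-TZVP//B3LYP-D3(BJ)/def2-SVP in the gas phase and the energies are given in electronic energy, unless something else is named; a barrier is counted from the separated molecules. At the saddle point the calculation finds a barrier in electronic energy above the separated molecules at ωB97M-V/def2-TZVP//B3LYP-D3(BJ)/def2-SVP in the gas phase that comes to 21.8 kcal/mol. On this height, the blind forecast of 24.0 kcal/mol for the barrier in electronic energy above the separated molecules at ωB97M-V/def2-TZVP//B3LYP-D3(BJ)/def2-SVP in the gas phase lies 2.2 kcal/mol over the calculated value. The blind forecast of -33.0 kcal/mol for the reaction energy in electronic energy between the separate, relaxed molecules of the two sides at ωB97M-V/def2-TZVP//B3LYP-D3(BJ)/def2-SVP in the gas phase lies 9.5 kcal/mol over the calculated value.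

What does the next kind of energy add? Zero-point energy is the vibrational energy that a molecule keeps even in its lowest vibrational state. With it included, going from electronic energy to electronic energy with zero-point energy at B3LYP-D3(BJ)/def2-SVP in the gas phase raises the barrier, counted from the separated molecules, by 1.8 kcal/mol.

And the enthalpy? Here going from electronic energy to enthalpy at B3LYP-D3(BJ)/def2-SVP in the gas phase moves the barrier, counted from the separated molecules, by 1.0 kcal/mol, which counts as about the same.

Then the free energy. With harmonic frequences throughout, the same saddle point has a barrier in free energy (harmonic, 1 atm) above the separated molecules at ωB97M-V/def2-TZVP//B3LYP-D3(BJ)/def2-SVP in the gas phase that comes to 37.3 kcal/mol.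

How do the low modes count? Treated after Grimme, they lead to a barrier in free energy (low modes after Grimme, 1 atm) above the separated molecules at ωB97M-V/def2-TZVP//B3LYP-D3(BJ)/def2-SVP in the gas phase that comes to 37.8 kcal/mol.

Which standard state is meant? With the other one, the computed result is a barrier in free energy (low modes after Grimme, 1 M) above the separated molecules at ωB97M-V/def2-TZVP//B3LYP-D3(BJ)/def2-SVP in the gas phase that comes to 35.9 kcal/mol.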